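`CCC[C:2]#[N+:7][S-:5].c1ccc([C:1]#[CH:9])nc1>>CCC[c:2]1[n:7][s:5][c:1](-c2ccccn2)[cH:9]1`

`COC(=O)C[C:2]#[N+:7][S-:5].c1ccc([C:1]#[CH:9])nc1>>COC(=O)C[c:2]1[n:7][s:5][c:1](-c2ccccn2)[cH:9]1`

One class holds both reactions shown: taken from left to right as drawn, either one is a 1,3-dipolar cycloaddition of a nitrile sulfide to an alkyne.

Same in both reactions: the alkyne on the left-hand side, a pyridine ring joined through the ring carbon next to its nitrogen to C1, with C1 triple-bonded to C9 and C9 carrying the terminal hydrogen. Same too is the reacting end of the other molecule on the left, the chain C2, N7, S5, with a triple bond C2-N7, a formal plus charge on N7 and a formal minus charge on S5. Each left-hand side is these two separate molecules; each right-hand side is one neutral molecule with a five-membered ring. That ring runs C2, N7, S5, C1, C9 and back to C2. New on the right: C2-C9 and S5-C1, two bonds, the same two in the propyl member and the (methoxycarbonyl)methyl member. No bond breaks, and no atom leaves. C2-N7 and C9-C1 are triple on the left and ring bonds on the right, and the formal charges on N7 and S5 are gone. The changed group is the one on C2: propyl in the propyl member, (methoxycarbonyl)methyl in the (methoxycarbonyl)methyl member. It sits directly on an atom whose bonds change, on both sides: on the nitrile sulfide carbon on the left, on the ring carbon between N7 and C9 on the right. In the (methoxycarbonyl)methyl member a methylene joins C2 to the ester group.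

Right-hand side less left-hand side, taken between the separate, relaxed molecules of the two sides: that is either member's reaction energy; the reaction energies compared are electronic ones, from the single level B3LYP-D3(BJ)/def2-SVP; reaction energies are ranked with their signs, the more negative being the lower, and not ranked at 1.0 kcal/mol or less apart; the four numbers rest on the structures optimised in the gas phase.

The propyl member's reaction energy in the gas phase amounts to -84.4 kcal/mol, the (methoxycarbonyl)methyl member's to -88.6 kcal/mol; the two differ by 4.2 kcal/mol, with the (methoxycarbonyl)methyl member the lower.

The propyl member has a reaction energy of -81.3 kcal/mol in a conductor-like polarizable continuum model of toluene, the (methoxycarbonyl)methyl member one of -85.3 kcal/mol; the (methoxycarbonyl)methyl member's reaction energy is the lower of the two, by 4.0 kcal/mol.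

Run the (methoxycarbonyl)methyl member's reaction forwards and the propyl member's backwards, on paper: the energy of that exchange is the (methoxycarbonyl)methyl member's reaction energy less the propyl member's.

Between the gas phase and the conductor-like model of toluene the shifts in reaction energy are +3.1 kcal/mol for the propyl member, +3.3 kcal/mol for the (methoxycarbonyl)methyl member: the difference goes from -4.2 kcal/mol to -4.0 kcal/mol, a change of 0.2 kcal/mol.

In this class, where 363 pairs of 281 reactions are counted, the median shift of a reaction energy is 1.8 kcal/mol in size, the median change of a difference 0.2 kcal/mol; eight in ten differences change by 0.6 kcal/mol or less; 186 pairs can be ranked in the gas phase, and in the conductor-like model of toluene the ranking is unchanged in 176, reversed in none and lost, as too close, in 10; this pair is part of that count.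

Given a further pair from this class, take the difference in the conductor-like model of toluene to be its value in the gas phase: within 0.6 kcal/mol of that value eight times out of ten; the lower member stays the lower in 176 of 186 pairs that can be ranked; the 0.2 kcal/mol of a difference compares with 1.8 kcal/mol for a reaction energy on its own: at least double; whether the continuum model is right in itself, these counts do not say.

This pair: a change of 0.2 kcal/mol in the difference, within the 0.6 kcal/mol that covers eight pairs in ten; and the (methoxycarbonyl)methyl member keeps the lower reaction energy from the gas phase to the conductor-like model of toluene.

How often such an estimate holds was counted on some computed cases of the class; for further cases it may hold less often.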